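The question: what is the barrier of this step, and what does that one word stand for across kinds of energy and levels of theory?

The step is `CO[c:2]1[cH:5][cH:1]o[cH:6]1.FC[CH:8]=[O:4]>>CO[C:2]1=[CH:5][C@@H:1]2O[C@H:6]1[C@H:8](CF)[O:4]2`. The five-membered ring carries a methoxy group on C2, and C2 is bonded to the reacting carbon C6. The ring oxygen stands between C6 and C1, the two ring carbons that react. The aldehyde carries a fluoromethyl group on C8, its carbonyl carbon, which is double-bonded to O4. Two bonds must form, C6-C8 and C1-O4. In the same step C2-C5 rises to a double bond and C8-O4 drops to a single bond. The step drawn here, read from left to right, is a hetero-Diels-Alder reaction of a diene with a heterodienophile. The transition state is endo, and its reacting atoms form a ring of six atoms.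

The forecaster reasoned that the methoxy group would make C6 the most nucleophilic end of the ring. The forecaster reasoned that the fluoromethyl group would make C8 a better acceptor. This complementary polarization should lower the barrier. Giving up the aromatic ring and a strong carbonyl pi bond should still cost energy. For the overall balance, the forecaster reasoned that two new sigma bonds and a carbon-carbon double bond should outweigh those losses. The forecaster argued that the weaker carbon-oxygen bond and the oxygen-bridged bicycle should eat into that gain.

For the numbers, unless the sentence names something else, read every energy as electronic energy at ωB97M-V/def2-TZVP on geometries from B3LYP-D3(BJ)/def2-SVP in the gas phase and every barrier as measured from the separated molecules. The step has a 15.9 kcal/mol barrier at ωB97M-V/def2-TZVP//B3LYP-D3(BJ)/def2-SVP in the gas phase, in electronic energy, above the separated molecules. As for the barrier, the blind forecast of 22.0 kcal/mol for the barrier in electronic energy above the separated molecules at ωB97M-V/def2-TZVP//B3LYP-D3(BJ)/def2-SVP in the gas phase came out 6.1 kcal/mol too high.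

Zero-point energy is the vibrational energy a molecule keeps even in its lowest state. Including it gives an 18.5 kcal/mol barrier at ωB97M-V/def2-TZVP//B3LYP-D3(BJ)/def2-SVP in the gas phase, in electronic energy with zero-point energy, above the separated molecules. Enthalpy brings a 17.4 kcal/mol barrier at ωB97M-V/def2-TZVP//B3LYP-D3(BJ)/def2-SVP in the gas phase, in enthalpy, above the separated molecules. Free energy brings a 32.3 kcal/mol barrier at ωB97M-V/def2-TZVP//B3LYP-D3(BJ)/def2-SVP in the gas phase, in free energy (harmonic, 1 atm), above the separated molecules. Going from electronic energy to free energy (harmonic, 1 atm) at B3LYP-D3(BJ)/def2-SVP in the gas phase raises the barrier, counted from the separated molecules, by 16.4 kcal/mol. The treatment of the low modes brings a 32.3 kcal/mol barrier at ωB97M-V/def2-TZVP//B3LYP-D3(BJ)/def2-SVP in the gas phase, in free energy (low modes after Grimme, 1 atm), above the separated molecules. The standard state comes next, with a 30.4 kcal/mol barrier at ωB97M-V/def2-TZVP//B3LYP-D3(BJ)/def2-SVP in the gas phase, in free energy (harmonic, 1 M), above the separated molecules. Both choices in place give a 30.4 kcal/mol barrier at ωB97M-V/def2-TZVP//B3LYP-D3(BJ)/def2-SVP in the gas phase, in free energy (low modes after Grimme, 1 M), above the separated molecules.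

The same geometries can also be read at other levels. Level after level on the same structures (the saddle point and the minima on both sides, from B3LYP-D3(BJ)/def2-SVP), the barrier in electronic energy above the separated molecules in the gas phase reads 12.6 kcal/mol at B3LYP-D3(BJ)/def2-SVP, 17.9 kcal/mol at B3LYP/6-31G(d), 11.0 kcal/mol at B3LYP-D3(BJ)/6-31G(d), 9.2 kcal/mol at PBE0-D3(BJ)/def2-SVP and 15.9 kcal/mol at ωB97M-V/def2-TZVP. Each of these stands against the level of the geometries. First, going from B3LYP-D3(BJ)/def2-SVP to B3LYP/6-31G(d)//B3LYP-D3(BJ)/def2-SVP, in electronic energy in the gas phase, raises the barrier, counted from the separated molecules, by 5.3 kcal/mol. Next, going from B3LYP-D3(BJ)/def2-SVP to B3LYP-D3(BJ)/6-31G(d)//B3LYP-D3(BJ)/def2-SVP, in electronic energy in the gas phase, lowers the barrier, counted from the separated molecules, by 1.6 kcal/mol. Finally, going from B3LYP-D3(BJ)/def2-SVP to PBE0-D3(BJ)/def2-SVP//B3LYP-D3(BJ)/def2-SVP, in electronic energy in the gas phase, lowers the barrier, counted from the separated molecules, by 3.4 kcal/mol.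

Where does the step lead? The step yields a -6.9 kcal/mol reaction energy at ωB97M-V/def2-TZVP//B3LYP-D3(BJ)/def2-SVP in the gas phase, in electronic energy, between the separate, relaxed molecules of the two sides. The path carries a 1.7 kcal/mol reaction energy at ωB97M-V/def2-TZVP//B3LYP-D3(BJ)/def2-SVP in the gas phase, in electronic energy, between the minima at the two ends of the path. The calculation gives a 7.2 kcal/mol reaction energy at B3LYP-D3(BJ)/def2-SVP in the gas phase, in electronic energy, between the minima at the two ends of the path. The blind forecast of -8.0 kcal/mol for the reaction energy in electronic energy between the separate, relaxed molecules of the two sides at ωB97M-V/def2-TZVP//B3LYP-D3(BJ)/def2-SVP in the gas phase came out 1.1 kcal/mol too low, which counts as a hit.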